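Of the bonds to be made and broken in `FC(F)[C:7]1=[C:3](c2ccccc2)[C@@H:2]2CC[C@H:5]1[C:1]2=[O:6]>>[O+:6]#[C-:1].FC(F)[C:7]1=[CH:5]CC[CH:2]=[C:3]1c1ccccc1`, C2-C1 and C5-C1 break, and the carbon that held them departs with its oxygen. The reactant is a cyclic ketone built on a six-membered carbon ring, and its carbonyl carbon spans two opposite atoms of that ring. C1 carries O6 by a double bond and is joined to C2 and C5, each of which bears one hydrogen. From C2 the ring runs through C3 and C7 to C5, and two methylene groups complete it on the other side, one bonded to C2 and one to C5. C3 and C7 are joined by the ring's double bond. C3, the neighbour of C2, bears a phenyl group; C7, the neighbour of C5, bears a difluoromethyl group. The departing fragment is carbon monoxide, a neutral molecule in which C1 and O6 are drawn with a triple bond and formal charges, plus on O6 and minus on C1. In the remaining ring, C3-C7 drops to a single bond, and C2-C3 and C7-C5 each rise to a double bond, which gives a diene in which C2 and C5 now each bear a double bond and one hydrogen.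

The numbers of 53 reactions of our own computing, each, as drawn, a cheletropic loss of carbon monoxide from a cyclic ketone to a diene, stand together on a card (a summary in numbers, counted over reactions of one class) of this reaction's class; they all start from a norborn-2-en-7-one with hydrogen or a methoxy, methoxycarbonyl, methyl, phenyl or trifluoromethyl group on a double-bond carbon of the ring; in all they have 14 to 20 non-hydrogen atoms. From member to member of the card the group on the other double-bond carbon changes. The setting: electronic energy, ωB97M-V/def2-TZVP//B3LYP-D3(BJ)/def2-SVP, the gas phase; a barrier is measured from the minimum at the reactant end of the path. The card's barriers: median 37.9 kcal/mol; eight in ten from 36.0 kcal/mol to 39.9 kcal/mol. Estimating each member by the median of all the others gives a mean absolute error of 1.2 kcal/mol, and 81% of the members come out within two kcal/mol. Without this reaction in the count the card's median, its estimate, is 37.9 kcal/mol. Computed, this reaction's barrier comes to 38.7 kcal/mol. Held against the range that eight in ten of the card's barriers fill, this barrier lies inside it. The estimate came out 0.8 kcal/mol too low, a miss smaller than the card's mean error of 1.2 kcal/mol. The card tells the two breaking bonds by their length: in each of its reactions the shorter one and the longer one; at the saddle point, the shorter breaking bond (C2-C1 here) spans 2.03 Å to 2.10 Å over the card's middle eight tenths, is estimated at 2.07 Å and calculated at 2.08 Å; the longer breaking bond (C5-C1 here) spans 2.11 Å to 2.23 Å over the card's middle eight tenths, is estimated at 2.14 Å and calculated at 2.13 Å.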